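Which bonds have to be made and broken in `FC(F)[C:7]1=[CH:3][C@@H:9](c2ccccc2)[N:4]=[N:6][CH2:5]1>>FC(F)[C:7](/[CH:3]=[CH:9]/c1ccccc1)=[CH2:5].[N:4]#[N:6]`, and what does each molecule carry at its reacting atoms? As drawn, from left to right, this step is a retro-Diels-Alder loss of dinitrogen from a 3,6-dihydropyridazine to a diene. C9-N4 and C5-N6 are the two bonds that break. The reactant `FC(F)[C:7]1=[CH:3][C@@H:9](c2ccccc2)[N:4]=[N:6][CH2:5]1` is a six-membered ring, running C7, C3, C9, N4, N6, C5 and back to C7, with one double bond between C7 and C3 and another between N4 and N6. C7 bears a difluoromethyl group and no hydrogen. C3 carries one hydrogen. C9 carries one hydrogen and a phenyl group, and it is a stereocentre as drawn. C5 is a methylene group, bonded to N6 and C7. The two nitrogens leave as dinitrogen `[N:4]#[N:6]`, and N6-N4 goes from the double bond of the ring to a triple bond. Among the carbons, C9-C3 rises to a double bond, C7-C5 rises to a double bond, and C3-C7 drops to a single bond. The diene `[CH2:5]=[C:7](/[CH:3]=[CH:9]/c1ccccc1)C(F)F` is an open chain of four carbons in the order C5, C7, C3, C9, with a methylene end at C5 and the phenyl group at C9. Its C9-C3 double bond is drawn trans, with C7 and the phenyl group on opposite sides, and C9 is a stereocentre no longer. The zero of every barrier is the reactant at its lowest located minimum; every barrier here is an electronic energy at B3LYP-D3(BJ)/def2-SVP; a solvent model enters by single points alone, on the geometries optimised in the gas phase. In the gas phase this step's barrier is 6.1 kcal/mol; in a conductor-like polarizable continuum model of acetonitrile it is 7.3 kcal/mol; that makes a shift of +1.2 kcal/mol. Taking the 345 counted steps of the class together, this change of medium moves the barrier by +1.9 kcal/mol in the median; +0.8 kcal/mol to +2.3 kcal/mol covers eight of ten steps; this step, itself counted, lies within that span. As for a further step of this class, the class's rule gives that step's barrier in the conductor-like model of acetonitrile as the one in the gas phase plus 1.9 kcal/mol; the margin on that is 1.1 kcal/mol (so far does the span reach from its median); the margin takes up the spread of the shift: how near a continuum model comes to a real solvent is another matter; the margin of this class is larger than half of its median shift (1.1 kcal/mol against 1.9 kcal/mol): in eight of ten counted steps the barrier shifts the same way, by +0.8 kcal/mol at one end and +2.3 kcal/mol at the other. Taking this step as the case, 6.1 kcal/mol plus 1.9 kcal/mol is 8.0 kcal/mol; in the conductor-like model of acetonitrile the calculation finds 7.3 kcal/mol, a distance of 0.7 kcal/mol, inside the margin; had nothing been added, 1.2 kcal/mol would lie between the two.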